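`O=[C:3]([CH:7]=[N+:2]=[N-:8])[CH2:5]CC(F)(F)F`

Three bonds, C5-C7, C5-C3 and C7-N2, have to be made or broken in `O=[C:3]([CH:7]=[N+:2]=[N-:8])[CH2:5]CC(F)(F)F>>[N:8]#[N:2].O=[C:3]=[CH:7][CH2:5]CC(F)(F)F`. The step drawn here, read from left to right, is a Wolff rearrangement.

What stands on the left? One molecule, a diazo ketone. C3 is its carbonyl carbon, bonded to the oxygen, to C5 and to C7. C7 carries one hydrogen and a double bond to N2. N2 bears the formal positive charge, and N8, the end of the chain, bears the formal negative charge. C5 is a methylene carbon, joined to a second methylene group that carries the trifluoromethyl group.

What stands on the right? Two neutral molecules. One is dinitrogen, made of N2 and N8, and N2-N8, drawn double on the left, is drawn triple here. The other is a ketene, with the oxygen double-bonded to C3 and with C7 carrying one hydrogen and the chain that starts at C5.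

Which bonds separate the two sides? C5-C7 is the new bond, and it links the chain to C7. C5-C3 is lost, and C5 passes from C3 to C7. C7-N2 breaks as well. C3-C7 rises to a double bond.

All energies are electronic energies in the gas phase; each reaction energy is taken between the separate, relaxed molecules of the two sides; one set of geometries, optimised at B3LYP-D3(BJ)/def2-SVP, serves both levels. For this step the calculation gives a reaction energy of -20.7 kcal/mol at B3LYP-D3(BJ)/def2-SVP and of -31.6 kcal/mol at ωB97M-V/def2-TZVP, a shift of -10.9 kcal/mol. Over 110 counted steps of this class, the median shift is -11.2 kcal/mol, with eight of ten between -12.1 kcal/mol and -10.9 kcal/mol; among those counted, this step lies at the upper end of that span. Given a further step of the class, take 11.2 kcal/mol off its reaction energy at B3LYP-D3(BJ)/def2-SVP to estimate the one at ωB97M-V/def2-TZVP, give or take 0.9 kcal/mol, that span's farthest reach from its median; what the margin covers is the shift's spread among the counted steps, not the error of either level. Worked on this step, -20.7 kcal/mol less 11.2 kcal/mol makes -31.9 kcal/mol; at ωB97M-V/def2-TZVP the calculation gives -31.6 kcal/mol; 0.3 kcal/mol apart, inside the margin.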